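Take this step, `C/[N:8]=[C:4](\c1cccnc1)[O:1][c:6]1ccccc1>>C[N:8]([C:4](c1cccnc1)=[O:1])[c:6]1ccccc1`, and read the groups off it. On the left, C4 carries a pyridine ring, is double-bonded to N8 and is single-bonded to O1. N8 bears a methyl group. O1 bears a phenyl ring through C6. What has to change? C6-O1 breaks and C6-N8 forms, so the phenyl ring passes from oxygen to nitrogen. O1-C4 rises to a double bond and C4-N8 drops to a single bond, which leaves C4 as a carbonyl carbon and puts methyl and phenyl together on N8.

As drawn, from left to right, this step is a Chapman rearrangement.

The saddle point and the minima on both sides were optimised at B3LYP-D3(BJ)/def2-SVP. Each other level you meet in this case is a single point on those geometries. Two questions are open. How high is the barrier at each level? And how far apart do the levels stand for this one saddle point?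

Energies are given in electronic energy at B3LYP-D3(BJ)/def2-SVP in the gas phase, unless something else is named, and a barrier is counted from the reactant at its lowest located minimum. What does the geometry's own level say? The calculation arrives at a 40.0 kcal/mol barrier in electronic energy above the reactant at its lowest located minimum at B3LYP-D3(BJ)/def2-SVP in the gas phase. And the other two levels? Single points on those structures bring a 40.8 kcal/mol barrier in electronic energy above the reactant at its lowest located minimum at ωB97X-D/def2-SVP//B3LYP-D3(BJ)/def2-SVP in the gas phase. The remaining level yields a 38.4 kcal/mol barrier in electronic energy above the reactant at its lowest located minimum at PBE0-D3(BJ)/def2-TZVP//B3LYP-D3(BJ)/def2-SVP in the gas phase.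

Now turn to the two ends of the step. Starting from the geometry's own level, you find a reaction energy in electronic energy between the separate, relaxed molecules of the two sides at B3LYP-D3(BJ)/def2-SVP in the gas phase that comes to -22.3 kcal/mol. Next stands a reaction energy in electronic energy between the separate, relaxed molecules of the two sides at ωB97X-D/def2-SVP//B3LYP-D3(BJ)/def2-SVP in the gas phase that comes to -23.4 kcal/mol. Then comes a reaction energy in electronic energy between the separate, relaxed molecules of the two sides at PBE0-D3(BJ)/def2-TZVP//B3LYP-D3(BJ)/def2-SVP in the gas phase that comes to -21.5 kcal/mol.

Back to the barrier, then, and to the gap between levels. Which way does each shift go, and by how much? Going from B3LYP-D3(BJ)/def2-SVP to ωB97X-D/def2-SVP//B3LYP-D3(BJ)/def2-SVP, in electronic energy in the gas phase, moves the barrier, counted from the reactant at its lowest located minimum, by 0.8 kcal/mol, which counts as about the same. And the remaining level? Going from B3LYP-D3(BJ)/def2-SVP to PBE0-D3(BJ)/def2-TZVP//B3LYP-D3(BJ)/def2-SVP, in electronic energy in the gas phase, lowers the barrier, counted from the reactant at its lowest located minimum, by 1.6 kcal/mol.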